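`C[C@H:8]1[CH:4]=[C:5](C=O)[CH2:2][C:3]1=[O:6]>>C/[CH:8]=[CH:4]/[C:5](C=O)=[CH2:2].[C-:3]#[O+:6]`

`C[C@H:8]1[CH:4]=[C:5](c2ccc([N+](=O)[O-])cc2)[CH2:2][C:3]1=[O:6]>>C/[CH:8]=[CH:4]/[C:5](c1ccc([N+](=O)[O-])cc1)=[CH2:2].[C-:3]#[O+:6]`

Read from left to right, both reactions drawn here are of one class: each is a cheletropic loss of carbon monoxide from a cyclic ketone to a diene.

The single change between the two structures is the group on C5: the formyl member carries a formyl group there, and the 4-nitrophenyl member carries a 4-nitrophenyl group. Everything else in the drawing is shared. Each starting molecule is a cyclic ketone with five ring atoms, one ring double bond and one methyl group. The ring runs C3, C2, C5, C4, C8 and back to C3. C3 is the carbonyl carbon and bears O6. C8 is a stereocentre and bears the methyl group. C4 and C5 share the ring double bond, and C2 is a methylene carbon between C3 and C5. In both members, C8-C3 and C2-C3 break, the ring opens, and C3 departs with O6. In the same step, C4-C5 drops to a single bond, C8-C4 rises to a double bond, C5-C2 rises to a double bond and C3-O6 rises to a triple bond. The changed group therefore sits on an atom whose two ring bonds change, and that atom is next to C2, one end of a breaking bond. The products of each member are carbon monoxide and an open-chain diene, with the methyl group on C8, a methylene end at C2, a trans double bond between C8 and C4, and the formyl or 4-nitrophenyl group on C5.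

A barrier means, for both members, the height above the reactant at its lowest located minimum; all barriers here are electronic energies from one level, B3LYP-D3(BJ)/def2-SVP; each structure is the one optimised in the gas phase, and the solvent model is laid on it by a single point; gaps of 1.0 kcal/mol or less are left uncalled.

The barriers in the gas phase are 49.6 kcal/mol for the formyl member and 52.4 kcal/mol for the 4-nitrophenyl member: the two lie 2.8 kcal/mol apart, and the formyl member has the lower barrier.

In a conductor-like polarizable continuum model of acetonitrile, the formyl member has a barrier of 51.4 kcal/mol and the 4-nitrophenyl member one of 54.8 kcal/mol: the formyl member has the lower one, by 3.4 kcal/mol.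

From the gas phase to the conductor-like model of acetonitrile the formyl member's barrier moves by +1.8 kcal/mol and the 4-nitrophenyl member's by +2.4 kcal/mol; with its sign, as the 4-nitrophenyl member's barrier less the formyl member's, the gap reads +2.8 kcal/mol and then +3.4 kcal/mol: a move of 0.6 kcal/mol.

With 320 pairs of 264 reactions of this class counted, the same change of medium moves a barrier by 2.0 kcal/mol in the median and a pair's gap by 0.3 kcal/mol, sizes without sign; eight of ten gaps move by 0.6 kcal/mol or less; 131 of the pairs have a gap that is called in the gas phase: in the conductor-like model of acetonitrile the order is kept in 116 of these, turned round in none and too close to call in 15; the count holds this pair too.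

With a further pair of the class in view, the gap in the conductor-like model of acetonitrile is usually found within 0.6 kcal/mol of the gap in the gas phase; a single barrier is another matter: its median move, 2.0 kcal/mol, is at least twice the gap's, 0.3 kcal/mol; what is counted is how the change of medium carries through a pair, not the error of the continuum model.

Here the gap moves by 0.6 kcal/mol and so lies within the 0.6 kcal/mol that eight of ten keep; the order of the two holds, with the formyl member the lower in the gas phase as in the conductor-like model of acetonitrile.

How often such an estimate holds was counted on some computed cases of the class; for further cases it may hold less often.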